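The alkene `C[C:3](C)=[CH2:1]` carries two methyl groups on C3, while C1 is an unsubstituted methylene end. In the amide `N[CH:8]=[O:7]` the carbonyl carbon C8 bears an amino group and one hydrogen, and O7 is the carbonyl oxygen. The two double bonds can be joined in two orientations, and each gives a four-membered cyclic ether.

In channel 2, `C[C:3](C)=[CH2:1].N[CH:8]=[O:7]>>C[C:3]1(C)[C@@H:8](N)[O:7][CH2:1]1`, C3-C8 forms and C1-O7 forms, so the carbon with the two methyl groups stands next to the carbon with the amino group in `CC1(C)CO[C@@H]1N`. In channel 1, `C[C:3](C)=[CH2:1].N[CH:8]=[O:7]>>C[C:3]1(C)[O:7][CH:8](N)[CH2:1]1`, C1-C8 forms and C3-O7 forms, so the ring oxygen of `C[C:3]1(C)[CH2:1][CH:8](N)[O:7]1` sits between the dimethyl carbon and the amino carbon. In both channels C3-C1 drops to a single bond and C8-O7 drops to a single bond. The reacting atoms make a ring of four atoms at each transition state.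

The forecaster reasoned that the alkene would offer C1 as its nucleophilic end and that C3 could bear positive charge with the help of its two methyl groups. The forecaster pictured C8 as the electrophilic end of the carbonyl group and O7 as the negative end, and it thought that the amino group would moderate this without reversing it. Channel 1 should therefore pair each end with a suitable counterpart. In channel 2 the forecaster expected positive charge on the methylene carbon, where no methyl group would support it, and it expected the two methyl groups to press against the amino group. The forecaster expected that channel 1 would have the distinctly lower barrier.

For the energies, energies are given in electronic energy at B3LYP-D3/TZVP in the gas phase, unless something else is named, and a barrier is counted from the separate reactants, each as the data set optimised it on its own. The energies are the RGD1 data set's own, at B3LYP-D3/TZVP; the set assigned each saddle point to its reaction with a trained classifier and reports no path followed from any of them at a DFT level; bond orders and charges are ours, at B3LYP-D3(BJ)/def2-SVP on the data set's geometries. On the ranking of the two barriers, the blind forecast that channel 1 would have the lower barrier holds: the barrier in electronic energy at B3LYP-D3/TZVP in the gas phase (above the separate reactants, each as the data set optimised it on its own) on channel 2, 62.3 kcal/mol, is higher than that on channel 1, 53.9 kcal/mol. As for the size of the separation, the blind forecast of 6.0 kcal/mol for the gap by which channel 1 would lie below the other, both barriers taken in electronic energy at B3LYP-D3/TZVP in the gas phase (above the separate reactants, each as the data set optimised it on its own), came out 2.4 kcal/mol too small.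

The geometries of the two saddle points come next. The optimised structure has C3-C8 at 2.02 Å and C1-O7 at 1.94 Å at the transition state of channel 2. Its counterpart shows C1-C8 at 1.96 Å and C3-O7 at 2.01 Å at the transition state of channel 1. To turn lengths into shares of change, the bond orders are of Wiberg's kind, in the IAO basis, at B3LYP-D3(BJ)/def2-SVP on the data set's geometries. In channel 2, C3-C8 has made 43% of its change in bond order at the transition state of channel 2, and C1-O7 has made 44% of its change in bond order. C1-O7 and C3-C8 are about equally far along at the transition state of channel 2. In channel 1, C1-C8 has made 50% of its change in bond order at the transition state of channel 1, and C3-O7 has made 37% of its change in bond order. On the position of the saddle points, the transition state is central in both channels.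

The product sides differ as well: the reaction energy in electronic energy at B3LYP-D3/TZVP in the gas phase (between the molecules of the two sides, each as the data set optimised it on its own) on channel 2, 13.6 kcal/mol, is higher than that on channel 1, 8.9 kcal/mol. For the two barriers side by side, the barrier in electronic energy at B3LYP-D3/TZVP in the gas phase (above the separate reactants, each as the data set optimised it on its own) of channel 2 lies 8.4 kcal/mol above that of channel 1. No winner is named among these channels: the data set holds further channels from this reactant that are not told here.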